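`C[C:7](C)=[N:2][C:1](=[O:3])[N:5](C)O`

N5-C7 has to be made and N5-C1 has to be broken in the step `C[C:7](C)=[N:2][C:1](=[O:3])[N:5](C)O>>C[C:7](C)([N:2]=[C:1]=[O:3])[N:5](C)O`. The steps classed with this one are steps that start from one molecule, taken from a public data set and computed anew; they share one pattern of bonds with it: a carbon-nitrogen bond forms, a carbon-nitrogen bond breaks, a carbon-nitrogen single bond becomes a double bond and a carbon-nitrogen double bond becomes a single bond. For the class it counts which bonds change and which of them share an atom, nothing else in the molecule; no member has more than 10 non-hydrogen atoms. The reactant `C[C:7](C)=[N:2][C:1](=[O:3])[N:5](C)O` is an open-chain molecule built around the carbonyl carbon C1. C1 carries the carbonyl oxygen O3 and has two nitrogen neighbours. One of them, N2, is an imine nitrogen with two bonding partners: it is joined by a single bond to C1 and by a double bond to C7. C7 carries two methyl groups. The other neighbour of C1, N5, carries a methyl group and a hydroxyl group, and its third bond runs to C1. In the step, N5 passes from C1 to C7, the two carbons that flank N2. C7-N2 drops to a single bond and C1-N2 rises to a double bond. At the saddle point four of the five labelled atoms form a ring, and the fifth lies outside it. The product `C[N:5](O)[C:7](C)(C)[N:2]=[C:1]=[O:3]` is an isocyanate: C1 now bears N2 and O3 through two double bonds, and C7 is a saturated carbon bearing two methyl groups, N2 and N5.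

Barriers from the minimum at the reactant end of the path, in electronic energy, in the gas phase, on geometries optimised at B3LYP-D3(BJ)/def2-SVP. -2.2 kcal/mol: by so much this step's barrier moves from B3LYP/def2-SVP, 40.5 kcal/mol, to B3LYP-D3(BJ)/def2-SVP, 38.3 kcal/mol. Among the 116 steps of its class computed alike the median move is -0.7 kcal/mol; between -2.3 kcal/mol and 0.0 kcal/mol lie eight of ten: this step lies inside that span. A median move of -0.7 kcal/mol is less than the scatter around it: the allowance counts for more than the median; for a next step of this class computed alike, add the class's median to its barrier at B3LYP/def2-SVP and allow 1.6 kcal/mol either way for the barrier at B3LYP-D3(BJ)/def2-SVP: the sum lay that near in eight of ten or more of the steps counted. With nothing added this step's barriers at B3LYP/def2-SVP and at B3LYP-D3(BJ)/def2-SVP lie 2.2 kcal/mol apart; adding the median gives 39.8 kcal/mol and leaves 1.5 kcal/mol: within the allowance. The 116 steps counted include this step.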